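The para-chlorophenyl group of `Clc1ccc(-[c:4]2nc[cH:9][n:3][n:8]2)cc1` sits on C4, a ring carbon flanked by N8 and by the unlabelled ring nitrogen. The ethoxy group of `CCO[C:1]#[CH:6]` sits on C1, and C6 carries a hydrogen atom. C9 also carries a hydrogen atom, and its ring neighbours are N3 and an unlabelled methine carbon. The reaction as drawn is `Clc1ccc(-[c:4]2nc[cH:9][n:3][n:8]2)cc1.CCO[C:1]#[CH:6]>>CCO[c:1]1[c:4](-c2ccc(Cl)cc2)nc[cH:9][cH:6]1.[N:3]#[N:8]`. The step drawn here, read from left to right, is a Diels-Alder reaction of a triazine or pyridazine with an alkyne in which dinitrogen leaves in the same kinetic step. From the saddle point the path followed at this level leads down to the aromatic ring and dinitrogen and passes the bicyclic adduct's geometry without stopping at a minimum. The triazine is a six-membered ring with three nitrogen atoms, of which N3 and N8 are bonded to each other. C4 and C9 stand para to each other in this ring. The alkyne offers the two carbon atoms of its triple bond, C1-C6, and these bridge that para pair. The drawing joins the ethoxy-bearing end to the carbon with the para-chlorophenyl group: C4-C1 forms, and C9-C6 forms, while C1-C6 drops from a triple bond to an aromatic bond. On the triazine side, C4-N8 breaks and N3-C9 breaks, and the N3-N8 unit leaves as dinitrogen, drawn with a triple bond. The new six-membered ring is a pyridine, in which C1 and C6 stand where N3 and N8 stood. C1 now bears the ethoxy group and C4 the para-chlorophenyl group, with C4 bonded to the ring nitrogen. C6 and C9 are now bonded neighbours, each bearing hydrogen. Both barriers are electronic energies in the gas phase, counted from the separated molecules, on geometries from B3LYP-D3(BJ)/def2-SVP. Between B3LYP-D3(BJ)/def2-SVP and B3LYP-D3(BJ)/def2-TZVP this step's barrier moves by +3.5 kcal/mol: from 18.4 kcal/mol to 21.9 kcal/mol. In its class the 296 steps computed alike have a median move of +3.5 kcal/mol; eight of ten moves range from +2.7 kcal/mol to +5.0 kcal/mol: this step lies inside that span. On a next step computed alike the B3LYP-D3(BJ)/def2-SVP barrier and the class's median together estimate the barrier that B3LYP-D3(BJ)/def2-TZVP would give, allowance 1.5 kcal/mol: eight of ten or more of the steps counted came within the allowance. By themselves this step's two barriers differ by 3.5 kcal/mol; once the median is added the distance is 0.0 kcal/mol (the sum: 21.9 kcal/mol): within the allowance. This step belongs to the 296 steps counted.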